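I look at the drawing first: `C[C:5]([CH3:4])=[CH:2][CH-:10][N+:9]#[C:7]C(F)F>>C[C:5](=[CH2:4])/[CH:2]=[CH:10]\[N:9]=[CH:7]\C(F)F`. C5 carries two carbons: a plain methyl group and C4, the methyl group that holds H4. C5 is doubly bonded to C2, and C2 is joined to C10. C10 bears the formal negative charge. Its neighbour N9 bears the formal positive charge and is triply bonded to C7. C7 carries the difluoromethyl group, and it is the carbon that receives H4.

The step drawn here, read from left to right, is a [1,6] shift of hydrogen from a methyl group, cis to the dipole on the far carbon of the vinyl group, to the nitrile carbon of a C-vinyl nitrile ylide, giving a 2-azatriene.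

I write down the changes as drawn. H4-C7 forms and H4-C4 breaks. In the same step, C4-C5 rises to a double bond, C5-C2 drops to a single bond, C2-C10 rises to a double bond and N9-C7 drops to a double bond.

How high is the climb for this one hydrogen? How does that number move with the kind of energy I quote? And how does it move with the level?

I fix my convention now: energies are given in electronic energy at ωB97M-V/def2-TZVP//B3LYP-D3(BJ)/def2-SVP in the gas phase and a barrier is counted from the reactant at its lowest located minimum, unless something else is named. For this saddle point, the calculation gives a 17.0 kcal/mol barrier at ωB97M-V/def2-TZVP//B3LYP-D3(BJ)/def2-SVP in the gas phase, in electronic energy, above the reactant at its lowest located minimum.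

Now I go through the kinds of energy, one at a time. Adding zero-point energy, I get a 14.8 kcal/mol barrier at ωB97M-V/def2-TZVP//B3LYP-D3(BJ)/def2-SVP in the gas phase, in electronic energy with zero-point energy, above the reactant at its lowest located minimum. Enthalpy brings a 13.9 kcal/mol barrier at ωB97M-V/def2-TZVP//B3LYP-D3(BJ)/def2-SVP in the gas phase, in enthalpy, above the reactant at its lowest located minimum.

Next comes the quantity that enters the rate constant.

I take it and find a 16.1 kcal/mol barrier at ωB97M-V/def2-TZVP//B3LYP-D3(BJ)/def2-SVP in the gas phase, in free energy (harmonic, 1 atm), above the reactant at its lowest located minimum. Changing the standard state, I reach a 16.1 kcal/mol barrier at ωB97M-V/def2-TZVP//B3LYP-D3(BJ)/def2-SVP in the gas phase, in free energy (harmonic, 1 M), above the reactant at its lowest located minimum. Treating the low modes separately, I land on a 15.8 kcal/mol barrier at ωB97M-V/def2-TZVP//B3LYP-D3(BJ)/def2-SVP in the gas phase, in free energy (low modes after Grimme, 1 atm), above the reactant at its lowest located minimum. Keeping that treatment and changing the standard state again, I arrive at a 15.8 kcal/mol barrier at ωB97M-V/def2-TZVP//B3LYP-D3(BJ)/def2-SVP in the gas phase, in free energy (low modes after Grimme, 1 M), above the reactant at its lowest located minimum.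

Now I hold the geometries still and change the level. Keeping the structures of the saddle point and of the minima on both sides as B3LYP-D3(BJ)/def2-SVP gave them, the barrier in electronic energy above the reactant at its lowest located minimum in the gas phase is 13.1 kcal/mol at B3LYP-D3(BJ)/def2-SVP, 13.7 kcal/mol at B3LYP-D3(BJ)/6-31G(d), 16.2 kcal/mol at M06-2X/6-31G(d), 18.0 kcal/mol at M06-2X/def2-TZVP and 17.0 kcal/mol at ωB97M-V/def2-TZVP.

I compare them one at a time with the level that produced the geometries. For the first pair, set against B3LYP-D3(BJ)/def2-SVP, B3LYP-D3(BJ)/6-31G(d)//B3LYP-D3(BJ)/def2-SVP moves the barrier, counted from the reactant at its lowest located minimum, by 0.6 kcal/mol: the two values count as about the same; both barriers are in electronic energy in the gas phase. Next, set against B3LYP-D3(BJ)/def2-SVP, M06-2X/6-31G(d)//B3LYP-D3(BJ)/def2-SVP raises the barrier, counted from the reactant at its lowest located minimum, by 3.1 kcal/mol; both barriers are in electronic energy in the gas phase. For the last pair, set against B3LYP-D3(BJ)/def2-SVP, M06-2X/def2-TZVP//B3LYP-D3(BJ)/def2-SVP raises the barrier, counted from the reactant at its lowest located minimum, by 4.9 kcal/mol; both barriers are in electronic energy in the gas phase.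

Where does the step lead? The former H4 now sits on C7.

The step has a -16.0 kcal/mol reaction energy at B3LYP-D3(BJ)/def2-SVP in the gas phase, in electronic energy, between the minima at the two ends of the path.

It also has a -22.4 kcal/mol reaction energy at ωB97M-V/def2-TZVP//B3LYP-D3(BJ)/def2-SVP in the gas phase, in electronic energy, between the minima at the two ends of the path.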